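Question: for the hydrogen shift `[H]/N=C(/C#N)O[CH:4]=[O:2]>>[H]/N=C(/C#N)[O+]=[C-:4][OH:2]`, how high is the barrier, and by how much does it move when the geometries are kept and the level of theory is changed?

Answer. Read the structures as drawn. In `[H]/N=C(/C#N)O[CH:4]=[O:2]` the carbon C4 belongs to a formyl group: it carries the hydrogen H4, a double bond to the oxygen O2, and a single bond to a further oxygen. That further oxygen links C4 to an imine carbon, which in turn bears a cyano group and the nitrogen with its own hydrogen. In `[H]/N=C(/C#N)[O+]=[C-:4][OH:2]` the imine and the cyano group stand as they did. The former H4 now sits on O2, C4 has no hydrogen and is drawn with a negative formal charge, and the linking oxygen is drawn with a positive formal charge and a double bond to C4.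

From this the changes can be listed. The bond C4-H4 breaks. The bond O2-H4 forms. The bond C4-O2 drops to a single bond. H4 moves between two atoms that are themselves bonded, so at the saddle point the reacting atoms C4, O2 and H4 form a ring of three atoms.

The saddle point and the minima on both sides of it were optimised at B3LYP-D3(BJ)/def2-SVP; the other levels are single points on these geometries. Two things are open. How high is the climb from the formyl compound to that ring of three? How much energy separates the two ends of the path?

A convention comes before any energy: barriers are counted from the minimum at the reactant end of the path; unless something else is named they are given in electronic energy, in the gas phase, at B3LYP-D3(BJ)/def2-SVP. For the climb the calculation gives an 81.8 kcal/mol barrier in electronic energy above the minimum at the reactant end of the path at B3LYP-D3(BJ)/def2-SVP in the gas phase. Between the two ends it gives a reaction energy of 45.8 kcal/mol in electronic energy between the minima at the two ends of the path at B3LYP-D3(BJ)/def2-SVP in the gas phase.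

Now the other levels, one functional after another. With the same functional and basis set, the dispersion term left out, the calculation gives an 81.6 kcal/mol barrier in electronic energy above the minimum at the reactant end of the path at B3LYP/def2-SVP//B3LYP-D3(BJ)/def2-SVP in the gas phase, next to a reaction energy of 45.8 kcal/mol in electronic energy between the minima at the two ends of the path at B3LYP/def2-SVP//B3LYP-D3(BJ)/def2-SVP in the gas phase. Against the level of the geometries, going from B3LYP-D3(BJ)/def2-SVP to B3LYP/def2-SVP//B3LYP-D3(BJ)/def2-SVP, in electronic energy in the gas phase, moves the barrier, counted from the minimum at the reactant end of the path, by 0.2 kcal/mol, which counts as about the same.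

The next functional comes with another basis set, and the calculation gives an 81.0 kcal/mol barrier in electronic energy above the minimum at the reactant end of the path at M06-2X/def2-TZVP//B3LYP-D3(BJ)/def2-SVP in the gas phase. The two ends of the path are separated by a reaction energy of 42.5 kcal/mol in electronic energy between the minima at the two ends of the path at M06-2X/def2-TZVP//B3LYP-D3(BJ)/def2-SVP in the gas phase. As for the shift, going from B3LYP-D3(BJ)/def2-SVP to M06-2X/def2-TZVP//B3LYP-D3(BJ)/def2-SVP, in electronic energy in the gas phase, moves the barrier, counted from the minimum at the reactant end of the path, by 0.8 kcal/mol, which counts as about the same.

For the remaining functional the calculation gives a 79.3 kcal/mol barrier in electronic energy above the minimum at the reactant end of the path at ωB97M-V/def2-TZVP//B3LYP-D3(BJ)/def2-SVP in the gas phase, along with a reaction energy of 41.7 kcal/mol in electronic energy between the minima at the two ends of the path at ωB97M-V/def2-TZVP//B3LYP-D3(BJ)/def2-SVP in the gas phase. As for the shift, going from B3LYP-D3(BJ)/def2-SVP to ωB97M-V/def2-TZVP//B3LYP-D3(BJ)/def2-SVP, in electronic energy in the gas phase, lowers the barrier, counted from the minimum at the reactant end of the path, by 2.5 kcal/mol.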